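The bonds to be made and broken in `Fc1c(F)c(F)c(N=[C:5]=[N:3]c2c(F)c(F)c(F)c(F)c2F)c(F)c1F.[O:8]=[CH:9][OH:7]>>Fc1c(F)c(F)c(/N=[C:5](/[NH:3]c2c(F)c(F)c(F)c(F)c2F)[O:8][CH:9]=[O:7])c(F)c1F` are N3-H7 and C5-O8 on the one side and O7-H7 on the other. The step drawn here, read from left to right, is an addition of a carboxylic acid to a carbodiimide over a ring of six, giving the O-acylisourea. The carbodiimide has its central carbon, C5, between two nitrogen atoms, N3 and an unlabelled partner, with a double bond to each and no further substituent. Each of these nitrogen atoms bears a pentafluorophenyl group, a six-membered carbon ring with a fluorine atom on each of its five remaining ring positions. The two aryl groups are alike as drawn, and the labels single out N3 as the nitrogen that takes up the hydrogen. The acid is formic acid: C9 carries one hydrogen atom, the carbonyl oxygen O8 and the hydroxyl oxygen O7, and O7 carries H7. O7-H7 breaks, H7 passes from O7 to N3, and N3-H7 forms. C5-O8 forms between the central carbon and the carbonyl oxygen of the acid, which leaves the hydroxyl oxygen O7 unattached to C5. N3-C5 drops to a single bond, and N3 in the product is bonded to the former H7, its aryl group and C5. C9-O7 rises to a double bond and O8-C9 drops to a single bond. In the product O8 bridges C5 and C9, and C5 carries O8, N3 and the second nitrogen. Nothing was optimised in a solvent model: the gas-phase geometries are kept, and the energy in such a model is computed on them as they are; as its zero a barrier has the separated molecules; all barriers rest on electronic energies from B3LYP-D3(BJ)/def2-SVP. For this step the calculation gives a barrier of 9.5 kcal/mol in a conductor-like polarizable continuum model of acetonitrile and of 9.8 kcal/mol in the SMD (solvation model based on density) continuum model of acetonitrile; that makes a shift of +0.3 kcal/mol. Looking at all 69 counted steps of this class, the barrier shifts by a median of +0.8 kcal/mol, in eight of ten steps by +0.5 kcal/mol to +1.2 kcal/mol; this step, itself counted, lies below that span. When a further step of the class is taken up, its barrier in the conductor-like model of acetonitrile plus 0.8 kcal/mol stands for the one in the SMD model of acetonitrile, in most cases within 0.4 kcal/mol (so far does the span reach from its median); the margin takes up the spread of the shift: how near a continuum model comes to a real solvent is another matter. For the step at hand, 9.5 kcal/mol plus 0.8 kcal/mol gives 10.3 kcal/mol, while the SMD model of acetonitrile gives 9.8 kcal/mol, a distance of 0.5 kcal/mol, outside the margin; had nothing been added, only 0.3 kcal/mol would lie between the two: this step is served better without the rule.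

How often such an estimate holds was counted on some computed cases of the class; for further cases it may hold less often.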